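All bonds of this molecule persist across the step, and its start and end are drawn alike: `FC(c1c(cc(CO[C@@H](c2n(cnc2)C)c2cc[c:1]([c:6]([cH:2]2)-[c:7]2[c:3](ccc[cH:8]2)C(F)([F:10])F)[C:4]#N)cc1)F)(F)F`. The moving part is C6-C7, while the imidazole ring and the benzyl ether hang from a single carbon on the ring that carries the cyano group. On that ring C1 and C2 flank C6, and on the other ring C3 and C8 flank C7. C4 is the cyano carbon, H8 sits on C8, H2 sits on C2, and F10 belongs to the trifluoromethyl group on C3. What happens here is a turn about the bond linking two aromatic rings, through the plane. Around C6-C7, C3 bears a trifluoromethyl group, C8 bears a hydrogen, C1 bears a cyano group and C2 bears a hydrogen. Going through the plane brings C1 past C8 and C2 past C3. A neural network potential named OrbMol v2 provided both energies and geometries.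

A forecaster looked at the drawing and saw a biaryl with one substituent beside the central bond on each ring. It judged this passage the kinder of the two flat routes, since each substituent met a hydrogen and the cyano group never faced the trifluoromethyl group. The forecaster took the trifluoromethyl group as the main cost, with F10 pressing towards H2 in the plane, although the group could rotate to straddle that hydrogen. The slim, linear cyano group was thought to add only a little against H8, and the two contacts were not treated as independent, as both loaded the same bond. Outward bending of the substituents, stretching of the central bond and puckering of the rings were counted on to keep the total from turning severe, with a little relief from conjugation in the plane. The remote ether and imidazole were set aside as spectators. For the start, the forecaster reasoned that the trifluoromethyl group pushed the rings far from coplanarity while the small cyano group allowed them to stand close to perpendicular.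

The calculation then followed the path from the outset over the top to the finish. The potential mimics ωB97M-V in def2-TZVPD. The angle between the two ring planes moves from about 65° through 7° at the top to about 75°. The torsion C1-C6-C7-C3 is 171° at the top. At the top, where C1 meets C8, C4···H8 is down to 2.04 Å. On the edge where C2 faces C3, the closest contact at the top is H2···F10 at 2.06 Å. C6-C7 measures 1.51 Å at the top, against 1.49 Å at the outset and 1.49 Å at the finish. The angle C2-C6-C7 is 121° at the outset, 122° at the top and 121° at the finish. Barriers start from the starting form, as gas-phase electronic energy. The step costs a 16.3 kcal/mol barrier. The path started from a single initial conformer. The second minimum sits 3.4 kcal/mol above the first. That leaves 12.9 kcal/mol for the reverse step. Turning to the forecast, on the barrier the forecaster said 15.0 kcal/mol, which is 1.3 kcal/mol too low. For the twist at the start the guess stood at 69°, about 4° too wide. Only this passage was computed, not the one that brings C1 past C3.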